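How do the four ways of joining this fluorinated diene to this aldehyde compare?

Let us go slowly and start with the drawn molecules. The diene is `C[C:1](=[CH2:8])[C:9](F)=[CH2:5]`. Its carbon C1 carries a methyl group and its carbon C9 carries a fluorine, and these two carbons are bonded to each other. The methylene end C8 is bonded to C1, and the methylene end C5 is bonded to C9. The aldehyde is `c1coc(C[CH:2]=[O:6])n1`. Its carbonyl carbon C2 is double-bonded to O6 and carries one hydrogen and a methylene group. That methylene group leads to a five-membered ring holding oxygen and nitrogen, and the whole substituent is the oxazolylmethyl group.

Now the fork. The diene ends C8 and C5 must each find one end of the carbonyl, C2 or O6, and there are two ways of pairing them. One pairing is drawn here as path 1: `C[C:1](=[CH2:8])[C:9](F)=[CH2:5].c1coc(C[CH:2]=[O:6])n1>>C[C:1]1=[C:9](F)[CH2:5][O:6][C@H:2](Cc2ncco2)[CH2:8]1`. In paths 1 and 2, C8-C2 forms and C5-O6 forms, giving `C[C:1]1=[C:9](F)[CH2:5][O:6][C@H:2](Cc2ncco2)[CH2:8]1` on path 1 and `C[C:1]1=[C:9](F)[CH2:5][O:6][C@@H:2](Cc2ncco2)[CH2:8]1` on path 2. In paths 3 and 4, C5-C2 forms and C8-O6 forms, giving `C[C:1]1=[C:9](F)[CH2:5][C@H:2](Cc2ncco2)[O:6][CH2:8]1` on path 3 and `C[C:1]1=[C:9](F)[CH2:5][C@@H:2](Cc2ncco2)[O:6][CH2:8]1` on path 4. The two products drawn for a pairing are mirror images, but the configuration drawn at C2 is arbitrary, as each path gives both. In every path C1-C9 rises to a double bond, while C2-O6, C1-C8 and C5-C9 each drop to a single bond. At each transition state the reacting atoms form a ring of six atoms. Paths 1 and 3 are endo, and paths 2 and 4 are exo.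

What might one look for before any calculation? The forecaster reasoned that C2 would be the electrophilic end of the carbonyl. It thought that the methyl group on C1 would raise the electron density at C8. It thought that the fluorine on C9 would leave C5 the less nucleophilic terminus. The forecaster expected that paths 1 and 2 would therefore lie below paths 3 and 4. The forecaster argued that the flexible oxazolylmethyl group would have no strong orbital reason to take the endo orientation. It reasoned that the exo orientation would keep this group clear of the diene. Each exo path should thus lie below its endo partner, path 2 below path 1 and path 4 below path 3.

The setting, unless another is named: electronic energy, ωB97M-V/def2-TZVP//B3LYP-D3(BJ)/def2-SVP, the gas phase, with a barrier measured from the separated molecules. The blind forecast that the barriers would rise in the order path 2, path 1, path 4 and path 3 does not hold: in rising order of the barrier in electronic energy above the separated molecules at ωB97M-V/def2-TZVP//B3LYP-D3(BJ)/def2-SVP in the gas phase: path 3, 22.2 kcal/mol, and path 4, 22.3 kcal/mol, about the same; path 1, 24.8 kcal/mol, and path 2, 25.0 kcal/mol, about the same.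

Between the two endo paths, the barrier in electronic energy above the separated molecules at ωB97M-V/def2-TZVP//B3LYP-D3(BJ)/def2-SVP in the gas phase of path 3 lies 2.6 kcal/mol below that of path 1. The four paths span a range of 2.8 kcal/mol between the lowest and the highest value of the barrier in electronic energy above the separated molecules at ωB97M-V/def2-TZVP//B3LYP-D3(BJ)/def2-SVP in the gas phase in the series. For the pairing that makes C5-C2, the barrier in electronic energy above the separated molecules at ωB97M-V/def2-TZVP//B3LYP-D3(BJ)/def2-SVP in the gas phase of path 4 and that of path 3 lie 0.1 kcal/mol apart, which counts as about the same. Path 3 and path 4 lie too close to name a winner.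

What do the transition states look like? Bond orders are Wiberg bond orders in the IAO basis, at B3LYP-D3(BJ)/def2-SVP. The transition state is central in all four paths.

Begin with the pairing that makes C8-C2. C8-C2 has made 50% of its change in bond order at the transition state of path 1, and C5-O6 has made 32% of its change in bond order. The two forming bonds have made 41% of their change in bond order on average, with a synchronicity of 0.78 at the transition state of path 1. On the exo side of this pairing, C8-C2 is further along than C5-O6 at the transition state of path 2. The two forming bonds have made 42% of their change in bond order on average at the transition state of path 2, with a synchronicity of 0.79 at the transition state of path 2.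

Now the other pairing, where the new bonds carry other labels. C5-C2 has made 51% of its change in bond order at the transition state of path 3, and C8-O6 has made 33% of its change in bond order. The two forming bonds have made 42% of their change in bond order on average, with a synchronicity of 0.79 at the transition state of path 3. On its exo side, at the transition state of path 4, C5-C2 is further along than C8-O6. The two forming bonds have made 42% of their change in bond order on average at the transition state of path 4, with a synchronicity of 0.78 at the transition state of path 4.

What about the products themselves? Path 1 comes to a reaction energy of -28.3 kcal/mol in electronic energy between the separate, relaxed molecules of the two sides at ωB97M-V/def2-TZVP//B3LYP-D3(BJ)/def2-SVP in the gas phase on path 1. Path 2 has a reaction energy of -28.3 kcal/mol in electronic energy between the separate, relaxed molecules of the two sides at ωB97M-V/def2-TZVP//B3LYP-D3(BJ)/def2-SVP in the gas phase on path 2. Path 3 has a reaction energy of -29.2 kcal/mol in electronic energy between the separate, relaxed molecules of the two sides at ωB97M-V/def2-TZVP//B3LYP-D3(BJ)/def2-SVP in the gas phase on path 3. Path 4 comes to a reaction energy of -29.6 kcal/mol in electronic energy between the separate, relaxed molecules of the two sides at ωB97M-V/def2-TZVP//B3LYP-D3(BJ)/def2-SVP in the gas phase on path 4. The gap between these last two values can only come from the conformers computed, since both paths give the same racemic product.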